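Two carbonyl compounds meet here, and what sits on their reacting atoms can be read off the drawing: `O=[C:8]=[CH2:2].COC(=O)OC[CH:9]=[O:3]>>COC(=O)OC[C@@H:9]1[CH2:2][C:8](=O)[O:3]1`. In the ketene `[CH2:2]=[C:8]=O`, C8 is the central carbon, double-bonded to C2 on one side and to its own oxygen on the other, and it carries no hydrogen. C2 is the methylene end, with two hydrogens and C8 as its only other neighbour. In the aldehyde `COC(=O)OC[CH:9]=[O:3]`, C9 is the carbonyl carbon, double-bonded to O3 and bearing one hydrogen and one methylene group. That methylene links C9 to an oxygen of the methyl carbonate group, so one carbon separates C9 from the carbonate oxygen. The carbonate appears unchanged on the other side of the arrow.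

In the product `COC(=O)OC[C@@H:9]1[CH2:2][C:8](=O)[O:3]1`, C2 is bonded to C9 and C8 is bonded to O3. Hence C2-C9 forms and C8-O3 forms. C2-C8 drops to a single bond, and C9-O3 drops to a single bond. The ketene's own carbon-oxygen double bond remains as drawn, now the carbonyl group of the product. The product is a beta-lactone, and its ring of four atoms holds one oxygen and three carbons. Within that ring, C2 is a methylene between C9 and C8, and O3 bridges C8 and C9. C9 keeps its hydrogen and its carbonate-bearing methylene, and it is drawn as a stereocentre of one defined configuration, while neither reactant has a stereocentre. The drawing fixes where each bond ends and leaves open how the two new bonds share the path. The height of the barrier is a question for the calculation.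

No structure was relaxed in a solvent: each number there rests on single points at the gas-phase geometries and is set against the gas phase; energies are electronic, at B3LYP-D3(BJ)/def2-SVP, the barrier counted from the complex of the two partners; 0.5 kcal/mol or less counts as about the same. For this step the calculation gives a barrier of 27.5 kcal/mol in the gas phase. With the conductor-like model, acetonitrile leaves the barrier unchanged to the tenth of a kcal/mol; toluene leaves it unchanged to the tenth of a kcal/mol: both count as about the same as in the gas phase. With SMD, acetonitrile lowers the barrier by 0.2 kcal/mol; toluene lowers it by 0.1 kcal/mol: both count as about the same as in the gas phase. For each solvent the two continuum models, the conductor-like one and SMD, give barriers within 0.5 kcal/mol of each other. Charges are IAO charges. The labelled atoms are, as drawn, the ketene carbons C2 and C8, the aldehyde carbon C9 and the aldehyde oxygen O3; at them C2-C9 and C8-O3 form, while C2-C8 and C9-O3 each drop to a single bond. The labelled atoms bear about as much charge, whatever its sign, at the transition state as at the reactant end of the path. Take 100 steps computed alike whose labelled atoms bear about as much charge, signs aside, at the transition state: acetonitrile in the conductor-like model lowers the barrier in 51 of them, leaves it about the same in 33 and raises it in 16; this step is among the 33 with about the same barrier; in SMD acetonitrile leaves this step's barrier about the same.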